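Which bonds have to be made and broken in `C[C:4]#[N+:10][CH-:1]/[C:5](C)=[C:9](/Cl)[CH3:6]>>C/[CH:4]=[N:10]/[CH:1]=[C:5](/C)[C:9](Cl)=[CH2:6]`?

As drawn, from left to right, this step is a [1,6] shift of hydrogen from a methyl group, cis to the dipole on the far carbon of the vinyl group, to the nitrile carbon of a C-vinyl nitrile ylide, giving a 2-azatriene.

The bond that forms is H6-C4, and the bond that breaks is H6-C6.

What stands at the reacting atoms in the reactant? C6 is a methyl carbon on C9, and C9 also bears the chlorine. C9 is double-bonded to C5, which bears a second methyl group and is joined to C1. C1 carries one hydrogen and the formal negative charge. N10 carries the formal positive charge and a triple bond to C4, whose other substituent is a third methyl group.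

What is new in the product? C4 now bears the former H6 and is doubly bonded to N10, and the formal charges are gone. C6-C9 rises to a double bond, with C6 as a methylene end. C5-C1 rises to a double bond, and C9-C5 drops to a single bond.

B3LYP-D3(BJ)/def2-SVP, gas phase, for energies, geometries and harmonic frequencies alike; in this class one molecule passes through the saddle point, and both barriers count from the reactant at its lowest located minimum. The energy that vibrations keep at absolute zero, the zero-point energy, differs between starting point and saddle point: that difference is added to the electronic barrier. This step's correction, -2.3 kcal/mol, is the barrier with zero-point energy, 10.2 kcal/mol, less the electronic barrier, 12.5 kcal/mol. -2.2 kcal/mol is the median correction over 166 of the class's steps, and -2.5 kcal/mol to -2.0 kcal/mol holds four in five of them; the step told here lies inside that range. To estimate a further step of this class, take 2.2 kcal/mol off its electronic barrier and expect to be within 0.3 kcal/mol, as for at least four in five counted steps. Checked on this step itself: 10.3 kcal/mol from the rule, 10.2 kcal/mol from the calculation, a distance of 0.1 kcal/mol, inside the margin.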